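Groups on the reacting atoms can be read straight off `C=[C:6](C(C)N)[CH2:1][NH2:9]>>[NH2+:9]=[CH-:1].C=[CH:6]C(C)N`. A carbon-hydrogen bond forms, a carbon-carbon bond breaks, a carbon-hydrogen bond breaks and a carbon-nitrogen single bond becomes a double bond: this pattern the step shares with the other members of its class, steps that start from one molecule, all from two public data sets, all recomputed alike. Of a structure only the changing bonds, and which of them have an atom in common, decide on membership; 10 non-hydrogen atoms is the largest member's size. The reactant is an open-chain diamine with one alkene. C6 is the inner alkene carbon and bears no hydrogen as drawn: it carries a terminal methylene through its double bond, a carbon with a methyl group and an amino group on it, and C1. C1 is a methylene carbon, with H1, a second hydrogen and the amino nitrogen N9 on it. C1 and N9 are joined by a single bond as drawn, and N9 bears two hydrogens. One molecule goes in and two come out. In this one step C1-C6 breaks, C1-H1 breaks and C6-H1 forms, which takes H1 from C1 over to C6. C1-N9 rises to a double bond. At the saddle point C1, C6 and H1 form a three-membered ring, with N9 outside it. New in the products: the alkene `C=[CH:6]C(C)N` has the former H1 on C6 where C1 stood, and the other product `[CH-:1]=[NH2+:9]` has a carbon-nitrogen double bond, with one hydrogen and a formal negative charge on C1, and two hydrogens and a formal positive charge on N9. The geometries come from B3LYP-D3(BJ)/def2-SVP; the barriers, electronic energies in the gas phase, count from the minimum at the reactant end of the path. At B3LYP/def2-SVP this step's barrier is 76.5 kcal/mol, at B3LYP-D3(BJ)/def2-SVP 76.6 kcal/mol: a move by +0.1 kcal/mol. In its class, 94 steps computed alike, the same change comes to 0.0 kcal/mol in the median and to between -0.5 kcal/mol and +0.4 kcal/mol in eight of ten: this step lies inside that span. In the median the class hardly moves, by 0.0 kcal/mol: what matters is the allowance; take the barrier at B3LYP/def2-SVP of a next step computed alike and add the median of its class; the barrier at B3LYP-D3(BJ)/def2-SVP should lie within 0.5 kcal/mol of that: in the class itself that held for eight of ten or more of the steps. Taken as it is, this step's barrier at B3LYP/def2-SVP misses the one at B3LYP-D3(BJ)/def2-SVP by 0.1 kcal/mol; once the median is added the distance is 0.1 kcal/mol (the sum: 76.5 kcal/mol): within the allowance. This step belongs to the 94 steps counted.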